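How does the reaction `C[C:8](CCCC/[CH:4]=[CH:5]/[CH:1]=[CH2:6])=[CH2:3]>>C[C@@:8]12CCCC[C@H:4]1[CH:5]=[CH:1][CH2:6][CH2:3]2` run along its path, how high is its barrier, and where does its transition state lie?

C8 carries a methyl group, a chain of four methylene groups, and a double bond to the methylene end C3. The other end of that chain sits on C4, which bears one hydrogen and is double-bonded to C5. C5 is joined to C1, and C1 is double-bonded to the methylene end C6. Two bonds form, C6-C3 and C4-C8. C1-C5 rises to a double bond, while C6-C1, C5-C4 and C3-C8 each drop to a single bond. The drawn product holds two fused six-membered rings, and its angular methyl group stands on C8.

As drawn, from left to right, this step is an intramolecular Diels-Alder reaction.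

The forecaster reasoned that the short tether would hold C4 and C8 close together from the outset, and it expected C4-C8 to change before C6-C3. The forecaster expected one continuous stage, with a single saddle and both bonds partly formed. The forecaster judged that the transition state would sit centrally between reactant and product. The forecaster reasoned that the alkene at C3 and C8 would react like a plain hydrocarbon partner, with no activating group on it, and that the tether would lower the barrier of such a cycloaddition.

Now the path. In what comes next, the level is B3LYP-D3(BJ)/def2-SVP in the gas phase, the energies are given in electronic energy and a barrier is counted from the minimum at the reactant end of the path, unless something else is named. Further, the bond orders are of Wiberg's kind, in the IAO basis.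

The bonds to watch are C6-C3 and C4-C8: once 3% of the stretch of the path in which the bonds change lies behind, the electronic energy at B3LYP-D3(BJ)/def2-SVP in the gas phase has come to 11.0 kcal/mol above the minimum at the reactant end of the path; C6-C3 measures 2.67 Å (bond order 0.06), C4-C8 measures 2.74 Å (0.05).

Where does the transition state lie? The transition state lies at 45% of the stretch of the path in which the bonds change. The blind forecast that the transition state would be central does not hold: judged by how far the bond changes have come at the transition state, 36% on average (under 40% early, over 60% late), the transition state is early; the per cent of the stretch says where it lies on the way, which is another measure.

How high is the saddle point? The climb comes out as a 26.8 kcal/mol barrier at ωB97M-V/def2-TZVP//B3LYP-D3(BJ)/def2-SVP in the gas phase, in electronic energy, above the minimum at the reactant end of the path. Beside it stands a 21.5 kcal/mol barrier at B3LYP-D3(BJ)/def2-SVP in the gas phase, in electronic energy, above the minimum at the reactant end of the path. The blind forecast of 23.0 kcal/mol for the barrier in electronic energy above the minimum at the reactant end of the path at B3LYP-D3(BJ)/def2-SVP in the gas phase was 1.5 kcal/mol too high, which counts as a hit.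

Do C6-C3 and C4-C8 change together or one after the other? C6-C3 reaches half of its change at 51% of the stretch of the path in which the bonds change, and C4-C8 reaches half of its change at 57% of that stretch. The blind forecast that C4-C8 would change before C6-C3 along the path has the numbers leaning against it: they put C6-C3 ahead, though not by enough on every measure for a firm call. On the course of the path, the forecast that the path would run in one stage holds: along the path the bonds change in one stage.

The same two bonds, C6-C3 and C4-C8, are the ones to read at the next point: once 74% of the stretch of the path in which the bonds change lies behind, the electronic energy at B3LYP-D3(BJ)/def2-SVP in the gas phase has come to 5.8 kcal/mol above the minimum at the reactant end of the path; C6-C3 measures 1.84 Å (bond order 0.84), C4-C8 measures 2.09 Å (0.69).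

The point at 74% of that stretch is not the path's end: its energy stands 37.4 kcal/mol above the minimum at the product end of the path. For the whole step the calculation gives a -31.6 kcal/mol reaction energy at B3LYP-D3(BJ)/def2-SVP in the gas phase, in electronic energy, between the minima at the two ends of the path.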